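I start with the groups as drawn. The fluoro member runs `F[C:5]([CH:4]=[CH2:2])=[CH2:8].C/[N:1]=[CH:9]/C1CC1>>C[N:1]1[CH2:2][CH:4]=[C:5](F)[CH2:8][C@H:9]1C1CC1`. The diene is `[CH2:2]=[CH:4][C:5](=[CH2:8])F` and the imine is `C/[N:1]=[CH:9]/C1CC1`. The fluorine sits on C5. The imine carries a methyl group on N1 and a cyclopropyl group on C9. C8-C9 forms, C2-N1 forms, and a ring of six atoms closes. C5 gains no new bond, but it stands right next to C8, and C8 does. The methoxy member puts a methoxy group on that same carbon, in the diene `C=CC(=C)OC`. The imine stays as it was. That is the one change.

What should a group on C5 do? The forecaster reasoned that the imine would draw on the filled orbital of the diene. The forecaster argued that a methoxy group would donate strongly and would raise that orbital considerably. The forecaster thought that a fluorine atom would donate weakly and would withdraw strongly through the bonds. The forecaster assumed that the barrier would track how far the group on C5 would raise that orbital. The forecaster concluded that the methoxy member would have the lower barrier with a clear gap to the fluoro member.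

Now the energies. Unless something else is named, an energy here is an electronic energy at ωB97M-V/def2-TZVP on geometries from B3LYP-D3(BJ)/def2-SVP in the gas phase and a barrier is counted from the separated molecules. The members are compared by their endo transition states, and the exo ones are left out. The blind forecast that the methoxy member would have the lower barrier does not hold: the barrier in electronic energy above the separated molecules at ωB97M-V/def2-TZVP//B3LYP-D3(BJ)/def2-SVP in the gas phase for the fluoro member, 26.0 kcal/mol, is lower than that for the methoxy member, 27.7 kcal/mol. On the size of the gap, the blind forecast of 4.0 kcal/mol for the gap by which the methoxy member would lie below the other, both barriers taken in electronic energy above the separated molecules at ωB97M-V/def2-TZVP//B3LYP-D3(BJ)/def2-SVP in the gas phase, came out 5.7 kcal/mol too large. Put as one difference, the barrier in electronic energy above the separated molecules at ωB97M-V/def2-TZVP//B3LYP-D3(BJ)/def2-SVP in the gas phase of the fluoro member lies 1.7 kcal/mol below that of the methoxy member.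

I turn to the two transition states. For what I read there, charges are IAO charges and bond orders are Wiberg bond orders in the IAO basis, at B3LYP-D3(BJ)/def2-SVP. The group stands next to C8. I take C8-C9 now. C8-C9 at the transition state of the methoxy member, 2.20 Å, is shorter than that bond at the transition state of the fluoro member, 2.31 Å. Then C2-N1, the new bond at the other end of the diene. C2-N1 at the transition state of the methoxy member, 2.02 Å, is longer than that bond at the transition state of the fluoro member, 1.94 Å. Now the charge on N1, the imine end of that bond. The charge on N1 at the transition state of the fluoro member, -0.24 e, is more positive than that at the transition state of the methoxy member, -0.27 e. For the carbon ends of the two new bonds, the two members are about the same in the charge on C8, the charge on C2 and the charge on C9, all at the transition state.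

How evenly do the two new bonds change in the methoxy member? At the transition state of the methoxy member, C2-N1 and C8-C9 are about equally far along. Where on the path do the saddle points sit? The transition state is central in both members. Where does the step end? The reaction energy in electronic energy between the separate, relaxed molecules of the two sides at ωB97M-V/def2-TZVP//B3LYP-D3(BJ)/def2-SVP in the gas phase for the methoxy member, -33.0 kcal/mol, and that for the fluoro member, -33.0 kcal/mol, are about the same. One more pair of barriers remains. The barrier in electronic energy above the separated molecules at B3LYP-D3(BJ)/def2-SVP in the gas phase for the methoxy member, 21.6 kcal/mol, is higher than that for the fluoro member, 20.2 kcal/mol.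

Does the C8-C9 distance at the transition state go along with the barrier here?

In this pair the lower barrier in electronic energy above the separated molecules at ωB97M-V/def2-TZVP//B3LYP-D3(BJ)/def2-SVP in the gas phase goes with the longer C8-C9 distance at the transition state.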